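On the drawing, `Clc1ccc([C:7]#[N+:8][S-:6])cc1.CCO[C:9]#[CH:3]>>CCO[c:9]1[c:7](-c2ccc(Cl)cc2)[n:8][s:6][cH:3]1`, each reacting atom has a neighbour worth noting: C7 carries a benzene ring with chlorine para to it, C9 carries an ethoxy group through its oxygen, and C3 carries a single hydrogen. As drawn, from left to right, this step is a 1,3-dipolar cycloaddition of a nitrile sulfide to an alkyne.

One molecule on the left is the nitrile sulfide `[S-:6][N+:8]#[C:7]c1ccc(Cl)cc1`, a chain in which C7, N8 and S6 stand in a row, with a formal plus charge on N8 and a formal minus charge on S6. The other is ethoxyacetylene, `[CH:3]#[C:9]OCC`, a terminal alkyne whose two reacting carbons are C9 and C3. On the right stands one molecule with no formal charges, `CCO[c:9]1[cH:3][s:6][n:8][c:7]1-c1ccc(Cl)cc1`, built on a five-membered ring that contains C7, N8, S6, C3 and C9. Two new bonds appear in this product. C7-C9 forms between the nitrile sulfide carbon and the alkyne carbon bearing the ethoxy group, and S6-C3 forms between the sulfur and the alkyne carbon bearing the hydrogen. No bond is gone outright. C7-N8 is drawn as a triple bond on the left and as a ring bond on the right, and C9-C3 likewise.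

Electronic energies in the gas phase are used throughout; reaction energies are differences between the separate, relaxed molecules of the two sides; the geometries come from B3LYP-D3(BJ)/def2-SVP and stay the same at both levels. This step's reaction energy reads -84.5 kcal/mol at M06-2X/def2-TZVP and -91.8 kcal/mol at ωB97M-V/def2-TZVP: a shift of -7.3 kcal/mol. In this class, with 396 steps counted, the shift has its median at -6.8 kcal/mol; -7.8 kcal/mol to -5.9 kcal/mol holds eight of ten; this step is among those counted and lies inside that span. With a further step of this class in hand, the reaction energy at ωB97M-V/def2-TZVP is estimated as the one at M06-2X/def2-TZVP less 6.8 kcal/mol, usually to within 1.0 kcal/mol, as far as that span reaches from the median; that margin is on the change of level alone. On this step: -84.5 kcal/mol less 6.8 kcal/mol gives -91.3 kcal/mol; the calculation at ωB97M-V/def2-TZVP has -91.8 kcal/mol; the two values lie 0.5 kcal/mol apart, inside the margin.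

How often such an estimate holds was counted on some computed cases of the class; for further cases it may hold less often.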